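Start with what hangs on the reacting carbons. The diene `C/[CH:8]=[CH:3]/[CH:4]=[CH2:5]` carries a methyl group on C8, one end of its chain of four reacting carbons; C3 and C4 in the middle bear one hydrogen each, and the other end, C5, is a bare methylene. The alkene `N#CCOC(=O)[CH:1]=[CH2:7]` is the cyanomethyl ester of acrylic acid: the carbonyl carbon of the ester group is attached directly to C1, and C7 is a bare methylene. The path computed here is endo and s-cis: the non-reacting carbonyl group on C1 has its oxygen on the same side of its bond to C1 as the double bond C1-C7. The two molecules join at both ends of the diene in the same step: C5-C1 forms and C8-C7 forms. C1-C7 drops to a single bond, C3-C8 and C5-C4 each drop to a single bond, and C4-C3 rises to a double bond. What is new in the product `C[C@H:8]1[CH:3]=[CH:4][CH2:5][C@@H:1](C(=O)OCC#N)[CH2:7]1` is a six-membered carbon ring, with C7 the one ring atom between the methyl-bearing C8 and the ester-bearing C1.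

We have computed 31 reactions of this reaction's class ourselves and counted them into a card (a summary in numbers, counted over reactions of one class); as drawn, each of them is a Diels-Alder reaction; without exception they pair a 1-substituted open-chain diene with a monosubstituted alkene; where a reaction has more than one path, the card counts the one that puts the dienophile's carbonyl, cyano or nitro group on its double bond endo (under the diene, towards its two inner carbons) and places the carbon that bears it 1,3 to the diene's substituted carbon on the new ring. A barrier counts from the separated molecules; all energies are electronic, at ωB97M-V/def2-TZVP//B3LYP-D3(BJ)/def2-SVP in the gas phase. The card's barriers: median 18.5 kcal/mol; eight in ten from 14.6 kcal/mol to 22.4 kcal/mol. The card's test on itself: each member is left out in turn and given the median of the others; the mean absolute error is 3.6 kcal/mol, and 10% of the estimates lie within two kcal/mol. Estimated from the other members alone, this reaction's barrier is 18.6 kcal/mol. 14.6 kcal/mol is the barrier from this reaction's own calculation. Held against the range that eight in ten of the card's barriers fill, this barrier lies at its lower edge, within 0.1 kcal/mol of that end. At 4.0 kcal/mol too high, the estimate's miss is about as large as the card's mean error of 3.6 kcal/mol. The card tells the two forming bonds by their length: in each of its reactions the shorter one and the longer one; at the saddle point, the shorter forming bond (C8-C7 here) spans 2.06 Å to 2.15 Å over the card's middle eight tenths, is estimated at 2.11 Å and calculated at 2.10 Å; the longer forming bond (C5-C1 here) spans 2.33 Å to 2.52 Å over the card's middle eight tenths, is estimated at 2.42 Å and calculated at 2.42 Å.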